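Question: what does "the barrier" mean for the ring closure `[CH:7]#[N+:6][CH2-:9].CC/[CH:1]=[CH:8]/[N+](=O)[O-]>>CC[C@H:1]1[CH:7]=[N:6][CH2:9][C@@H:8]1[N+](=O)[O-]`, and how does its value depend on the way it is quoted?

Read the structures as drawn. In `[CH:7]#[N+:6][CH2-:9]`, N6 carries a formal positive charge and lies between the methine carbon C7 and the methylene carbon C9, which carries the formal negative charge. In `CC/[CH:1]=[CH:8]/[N+](=O)[O-]`, C1 bears an ethyl group and C8 bears the nitro group. The bonds C7-C1 and C9-C8 form, so a ring closes, C1-C8 drops to a single bond, and N6-C7 drops from a triple to a double bond. The product `CC[C@H]1C=NC[C@@H]1[N+](=O)[O-]` is a five-membered ring. How high does the saddle point lie, and how does that height depend on the kind of energy and on the level of theory?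

A convention comes before any value: energies are given in electronic energy at ωB97M-V/def2-TZVP//B3LYP-D3(BJ)/def2-SVP in the gas phase, unless something else is named, and a barrier is counted from the separated molecules. On that footing the calculation finds a 0.5 kcal/mol barrier in electronic energy above the separated molecules at ωB97M-V/def2-TZVP//B3LYP-D3(BJ)/def2-SVP in the gas phase.

Now the kind of energy, one correction at a time. With the vibrational ground state included, the saddle point shows a 2.0 kcal/mol barrier in electronic energy with zero-point energy above the separated molecules at ωB97M-V/def2-TZVP//B3LYP-D3(BJ)/def2-SVP in the gas phase. The enthalpy of activation is the enthalpy of the saddle point minus that of the starting molecules, thermal energy included. For this step it comes out as a 1.4 kcal/mol barrier in enthalpy above the separated molecules at ωB97M-V/def2-TZVP//B3LYP-D3(BJ)/def2-SVP in the gas phase. The next kind is the free energy, where the computed value is a 13.6 kcal/mol barrier in free energy (harmonic, 1 atm) above the separated molecules at ωB97M-V/def2-TZVP//B3LYP-D3(BJ)/def2-SVP in the gas phase. As for the size of this correction, going from electronic energy to free energy (harmonic, 1 atm) at B3LYP-D3(BJ)/def2-SVP in the gas phase raises the barrier, counted from the separated molecules, by 13.1 kcal/mol. Treating the low modes differently gives a 14.0 kcal/mol barrier in free energy (low modes after Grimme, 1 atm) above the separated molecules at ωB97M-V/def2-TZVP//B3LYP-D3(BJ)/def2-SVP in the gas phase.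

Next the level of theory, on unchanged geometries: the barrier in electronic energy above the separated molecules in the gas phase, always with the saddle point and the minima on both sides as optimised at B3LYP-D3(BJ)/def2-SVP, comes to -2.3 kcal/mol at B3LYP-D3(BJ)/def2-SVP, -3.2 kcal/mol at PBE0-D3(BJ)/def2-SVP, 0.1 kcal/mol at ωB97X-D/6-311+G(d,p), -0.1 kcal/mol at ωB97X-D/def2-SVP and 0.5 kcal/mol at ωB97M-V/def2-TZVP. Against the level of the geometry itself, in electronic energy in the gas phase, the change from B3LYP-D3(BJ)/def2-SVP to PBE0-D3(BJ)/def2-SVP//B3LYP-D3(BJ)/def2-SVP moves the barrier, counted from the separated molecules, by 0.9 kcal/mol, which counts as about the same. With a different functional, in electronic energy in the gas phase, the change from B3LYP-D3(BJ)/def2-SVP to ωB97X-D/def2-SVP//B3LYP-D3(BJ)/def2-SVP raises the barrier, counted from the separated molecules, by 2.2 kcal/mol. With the other basis, in electronic energy in the gas phase, the change from B3LYP-D3(BJ)/def2-SVP to ωB97X-D/6-311+G(d,p)//B3LYP-D3(BJ)/def2-SVP raises the barrier, counted from the separated molecules, by 2.4 kcal/mol.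

What remains is the standard state, and there the step has a 12.1 kcal/mol barrier in free energy (low modes after Grimme, 1 M) above the separated molecules at ωB97M-V/def2-TZVP//B3LYP-D3(BJ)/def2-SVP in the gas phase.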